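`CC(=O)OC[C@:1]1(C(F)(F)F)[CH2:9][C:4](=O)[O:7]1>>CC(=O)OC[C:1](C(F)(F)F)=[O:7].O=[C:4]=[CH2:9]`

`O=[C:4]1[CH2:9][C@:1](c2cccc(F)c2)(C(F)(F)F)[O:7]1>>O=[C:4]=[CH2:9].Fc1cccc([C:1](C(F)(F)F)=[O:7])c1`

Each of the two reactions drawn here, read from left to right, is a [2+2] cycloreversion of a beta-lactone to a ketene and a carbonyl compound.

Both members start from a four-membered lactone ring that carries a trifluoromethyl group. The ring atoms are labelled alike in both. C4 is the carbonyl carbon of the lactone and holds an oxygen outside the ring, C9 is a methylene carbon, O7 is the ring oxygen, and C1 is the quaternary ring carbon bound to both C9 and O7. C1 also holds the trifluoromethyl group and is a stereocentre. Two bonds break in each member, C9-C1 and O7-C4, on opposite sides of the ring. C9-C4 rises to a double bond, and C1-O7 rises to a double bond. The group that differs sits directly on C1, an atom that loses a bond. In the acetoxymethyl member, this group is a methylene carbon linked through an oxygen to an acetyl group. In the 3-fluorophenyl member, it is a benzene ring bound to C1 through one of its carbons, with fluorine at the meta position. C9 and C4, with the oxygen on C4, leave as ketene in both members. The other product is a trifluoromethyl ketone with C1 as its carbonyl carbon and O7 as its carbonyl oxygen, and it carries the acetoxymethyl group or the 3-fluorophenyl group.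

At 1.0 kcal/mol or less a gap counts as too close to call; either member's barrier starts from the reactant at its lowest located minimum; the numbers compared are barriers at B3LYP-D3(BJ)/def2-SVP in the gas phase; both kinds of energy are asked on one set of geometries, optimised at B3LYP-D3(BJ)/def2-SVP, with the harmonic frequencies from there; 298.15 K and 1 atm, ideal gas, are the conditions of the free energies.

In electronic energy the calculation gives 54.5 kcal/mol for the acetoxymethyl member and 53.0 kcal/mol for the 3-fluorophenyl member: the 3-fluorophenyl member has the lower one, by 1.5 kcal/mol.

The barriers in free energy are 51.0 kcal/mol for the acetoxymethyl member and 49.8 kcal/mol for the 3-fluorophenyl member; the 3-fluorophenyl member's is the lower by 1.2 kcal/mol.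

From electronic energy to free energy the acetoxymethyl member's barrier moves by -3.5 kcal/mol and the 3-fluorophenyl member's by -3.2 kcal/mol; taken as the 3-fluorophenyl member's barrier less the acetoxymethyl member's, the gap is -1.5 kcal/mol in electronic energy and -1.2 kcal/mol in free energy, a move of 0.3 kcal/mol.

Among 170 counted pairs that 138 reactions of the class form, the same change of the kind of energy moves a barrier by 3.4 kcal/mol in the median and a pair's gap by 0.5 kcal/mol, sizes without sign; eight of ten gaps move by 0.8 kcal/mol or less; counted over the 129 pairs whose gap is called in electronic energy: the same order in free energy in 115, the other order in none, too close to call in 14; the count holds this pair too.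

Should a further pair of this class come up, carry the gap over from electronic energy to free energy unchanged and allow 0.8 kcal/mol, which covers eight cases of ten; the barriers themselves move at least twice as far: 3.4 kcal/mol in the median against 0.5 kcal/mol; none of these numbers says how accurate the harmonic treatment is.

Worked on this pair: a move of 0.3 kcal/mol, within the 0.8 kcal/mol that eight of ten keep; the pair's order holds: the 3-fluorophenyl member has the lower barrier in electronic energy and in free energy.

How often such an estimate holds was counted on some computed cases of the class; for further cases it may hold less often.

With the geometries unchanged, a better level, ωB97M-V/def2-TZVP, gives electronic barriers of 54.3 kcal/mol for the acetoxymethyl member and 58.2 kcal/mol for the 3-fluorophenyl member. By those values the acetoxymethyl member has the lower barrier, the reverse of the order found above. In free energy, by the same corrections as above, they become 50.8 kcal/mol for the acetoxymethyl member and 55.0 kcal/mol for the 3-fluorophenyl member, so there the acetoxymethyl member has the lower barrier, the reverse of the order found above.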